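An isopropyl group on one side, a methyl group and a fluorine atom on the other: these are the groups at or beside the reacting atoms of `CC(C)C=[C:9]=[O:2].C[C:6](F)=[C:5]=O>>CC(C)/C=[C:9]1/[O:2][C:5](=O)[C@@:6]1(C)F`. As drawn, from left to right, this step is a [2+2] cycloaddition of two ketenes to a 4-alkylidene beta-lactone (the diketene type). The first molecule is a ketene with C9 at its centre. C9 carries O2 by one double bond, and its second double bond goes to a carbon that holds one hydrogen and the isopropyl group. The isopropyl group therefore stands next to C9 and is attached to its neighbour. The second molecule is also a ketene. Its central carbon is C5, which has a double bond to an unlabelled oxygen, and its outer carbon is C6, which bears the methyl group and the fluorine atom directly. C6 carries no hydrogen. Four labelled atoms take part, two from each molecule. C6-C9 forms, joining the outer carbon of the fluorinated ketene to the central carbon of the other ketene. C5-O2 forms, joining the central carbon of the fluorinated ketene to the oxygen of the other. C6-C5 drops to a single bond, and C9-O2 drops to a single bond. The product has a new four-membered ring of C9, O2, C5 and C6. C9 now bears a double bond outside the ring, C5 keeps its carbonyl oxygen, and C6 is a stereocentre carrying the methyl group and the fluorine atom. Electronic energies in the gas phase, barriers from the separated molecules; both levels on geometries from B3LYP-D3(BJ)/def2-SVP. This step's barrier is 14.5 kcal/mol at B3LYP-D3(BJ)/def2-SVP and 17.5 kcal/mol at ωB97M-V/def2-TZVP: it moves by +3.0 kcal/mol. Its class, 266 steps computed alike, has a median of +2.4 kcal/mol for that change, with eight of ten from +0.7 kcal/mol to +3.4 kcal/mol: this step lies inside that span. The barrier at B3LYP-D3(BJ)/def2-SVP with the class's median added came within 1.7 kcal/mol of the barrier at ωB97M-V/def2-TZVP in eight of ten or more of these steps: allow for as much on a next step of the class. For this step the sum is 16.9 kcal/mol and the barrier at ωB97M-V/def2-TZVP 17.5 kcal/mol: 0.6 kcal/mol apart, within the allowance.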